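Which bonds are made and broken between the labelled atoms of `CC[C:5](=[CH2:6])[CH2:8][O:2][C:1](OC)=[S:9]>>CC[C:5]([CH2:6][S:9][C:1](OC)=[O:2])=[CH2:8]`? The step drawn here, read from left to right, is a [3,3] rearrangement of an O-allylic thiono compound to the S-allylic thiolo compound, drawn as one step.

The new bond on the product side is S9-C6, between sulfur and carbon. The bond that is gone is O2-C8, between oxygen and carbon.

What is the molecule on the left? Its central carbon, C1, has a double bond to the sulfur S9 and a single bond to O2. O2 is joined to C8, and C8 is joined to C5. C5 has a double bond to the end carbon C6.

What is the molecule on the right? It holds the same atoms. S9 is joined to C1 and to C6, and C6 is joined to C5. C1-O2 rises to a double bond and S9-C1 drops to a single bond. At the other end of the chain, C8-C5 rises to a double bond and C5-C6 drops to a single bond.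

What sits at the reacting atoms besides these bonds? C1 carries a methoxy group, C5 carries an ethyl group, and C6 and C8 each carry two hydrogens, on both sides of the arrow.

Reaction energies are differences between the reactant and the product, each at its lowest located minimum; one set of geometries, optimised at B3LYP-D3(BJ)/def2-SVP, serves both levels; electronic energies in the gas phase are used throughout. This step's reaction energy is -14.8 kcal/mol at B3LYP-D3(BJ)/def2-SVP and -15.7 kcal/mol at ωB97M-V/def2-TZVP: the reaction energy shifts by -0.9 kcal/mol. For this class (344 counted steps), the shift has a median of -1.3 kcal/mol, eight of ten from -1.9 kcal/mol to -0.8 kcal/mol; among those counted, this step lies inside that span. For a further step of this class, take 1.3 kcal/mol off its reaction energy at B3LYP-D3(BJ)/def2-SVP to estimate the one at ωB97M-V/def2-TZVP, usually to within 0.6 kcal/mol, that span's farthest reach from its median; what the margin covers is the shift's spread among the counted steps, not the error of either level. This step by the rule: -14.8 kcal/mol less 1.3 kcal/mol comes to -16.1 kcal/mol; the calculation at ωB97M-V/def2-TZVP has -15.7 kcal/mol; the two values lie 0.4 kcal/mol apart, inside the margin.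

How often such an estimate holds was counted on some computed cases of the class; for further cases it may hold less often.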